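The bonds at issue in `C[C:9]([O:8][C@H:3](c1ccc(Br)cc1)[CH:4]=[CH2:5])=[NH:2]>>C[C:9](=[O:8])[NH:2][CH2:5]/[CH:4]=[CH:3]/c1ccc(Br)cc1` are N2-C5, which has to form, and O8-C3, which has to break. The step drawn here, read from left to right, is a [3,3]-sigmatropic rearrangement of an allylic imidate to an amide (the Overman type). In the reactant, C9 carries a methyl group, a double bond to N2 and a single bond to O8. O8 leads on to C3, the carbon that bears the bromophenyl ring and is joined to C4, with C5 as the terminal methylene end. Across the step, C9-O8 rises to a double bond and N2-C9 drops to a single bond. On the other side of the ring, C3-C4 rises to a double bond and C4-C5 drops to a single bond. The product is an amide whose nitrogen N2 is bonded to C5, with the bromophenyl ring on the alkene carbon C3.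

At the saddle point, N2, C9, O8, C3, C4 and C5 form a ring of six atoms in the chair shape. That saddle point and the minima on both sides were optimised at B3LYP-D3(BJ)/def2-SVP, and every other level in this discussion is a single point on those structures. How high does the saddle point stand above the reactant? How much energy separates reactant from product? By how much does the barrier differ from one level to the next?

Here the level is B3LYP-D3(BJ)/def2-SVP in the gas phase, energies are told in electronic energy and a barrier is measured from the reactant at its lowest located minimum, save where something else is named. For the level of the optimisation, the calculation arrives at a 33.8 kcal/mol barrier in electronic energy above the reactant at its lowest located minimum at B3LYP-D3(BJ)/def2-SVP in the gas phase. The step as a whole carries a reaction energy that comes to -22.5 kcal/mol in electronic energy between the reactant and the product, each at its lowest located minimum at B3LYP-D3(BJ)/def2-SVP in the gas phase.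

The single points open with a pair of levels that share a functional and differ in basis set. One of the pair returns a 42.1 kcal/mol barrier in electronic energy above the reactant at its lowest located minimum at M06-2X/6-31G(d)//B3LYP-D3(BJ)/def2-SVP in the gas phase. Its account of the whole step is a reaction energy that comes to -18.5 kcal/mol in electronic energy between the reactant and the product, each at its lowest located minimum at M06-2X/6-31G(d)//B3LYP-D3(BJ)/def2-SVP in the gas phase. Going from B3LYP-D3(BJ)/def2-SVP to M06-2X/6-31G(d)//B3LYP-D3(BJ)/def2-SVP, in electronic energy in the gas phase, raises the barrier, counted from the reactant at its lowest located minimum, by 8.3 kcal/mol. The other of the pair returns a 41.1 kcal/mol barrier in electronic energy above the reactant at its lowest located minimum at M06-2X/def2-TZVP//B3LYP-D3(BJ)/def2-SVP in the gas phase. For the whole step it has a reaction energy that comes to -18.5 kcal/mol in electronic energy between the reactant and the product, each at its lowest located minimum at M06-2X/def2-TZVP//B3LYP-D3(BJ)/def2-SVP in the gas phase. Going from B3LYP-D3(BJ)/def2-SVP to M06-2X/def2-TZVP//B3LYP-D3(BJ)/def2-SVP, in electronic energy in the gas phase, raises the barrier, counted from the reactant at its lowest located minimum, by 7.3 kcal/mol.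

The next two levels differ from each other in functional and in basis set alike. The first of them yields a 41.3 kcal/mol barrier in electronic energy above the reactant at its lowest located minimum at ωB97X-D/def2-SVP//B3LYP-D3(BJ)/def2-SVP in the gas phase. Beside it stands a reaction energy that comes to -22.7 kcal/mol in electronic energy between the reactant and the product, each at its lowest located minimum at ωB97X-D/def2-SVP//B3LYP-D3(BJ)/def2-SVP in the gas phase. Going from B3LYP-D3(BJ)/def2-SVP to ωB97X-D/def2-SVP//B3LYP-D3(BJ)/def2-SVP, in electronic energy in the gas phase, raises the barrier, counted from the reactant at its lowest located minimum, by 7.5 kcal/mol. The second yields a 39.7 kcal/mol barrier in electronic energy above the reactant at its lowest located minimum at ωB97M-V/def2-TZVP//B3LYP-D3(BJ)/def2-SVP in the gas phase. Beside that stands a reaction energy that comes to -18.0 kcal/mol in electronic energy between the reactant and the product, each at its lowest located minimum at ωB97M-V/def2-TZVP//B3LYP-D3(BJ)/def2-SVP in the gas phase. Going from B3LYP-D3(BJ)/def2-SVP to ωB97M-V/def2-TZVP//B3LYP-D3(BJ)/def2-SVP, in electronic energy in the gas phase, raises the barrier, counted from the reactant at its lowest located minimum, by 5.9 kcal/mol.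

One level remains. It places the saddle point at a 35.6 kcal/mol barrier in electronic energy above the reactant at its lowest located minimum at PBE0-D3(BJ)/def2-TZVP//B3LYP-D3(BJ)/def2-SVP in the gas phase. The whole step there carries a reaction energy that comes to -22.2 kcal/mol in electronic energy between the reactant and the product, each at its lowest located minimum at PBE0-D3(BJ)/def2-TZVP//B3LYP-D3(BJ)/def2-SVP in the gas phase. Going from B3LYP-D3(BJ)/def2-SVP to PBE0-D3(BJ)/def2-TZVP//B3LYP-D3(BJ)/def2-SVP, in electronic energy in the gas phase, raises the barrier, counted from the reactant at its lowest located minimum, by 1.8 kcal/mol.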